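Look at what sits on the reacting atoms in the reaction as drawn: `C[SiH:7](C)[C:8](c1ccc(F)cc1)=[O:6]>>C[SiH:7](C)[O:6][C:8]c1ccc(F)cc1`. The step drawn here, read from left to right, is a 1,2-shift of silicon from carbon to oxygen in an acylsilane. What is the reactant? In `C[SiH:7](C)[C:8](=[O:6])c1ccc(F)cc1`, C8 is a carbonyl carbon, double-bonded to O6 and joined to Si7 on one side and to a phenyl ring on the other, and that ring carries fluorine para to C8. What else does Si7 bear? You count two methyl groups and one hydrogen. Which bonds change? The Si7-C8 bond breaks, and the new Si7-O6 bond forms. The C8-O6 bond drops to a single bond. What do you find in the product, `C[SiH:7](C)[O:6][C:8]c1ccc(F)cc1`? O6 stands between Si7 and C8, an oxygen with two single bonds. C8 is drawn with two bonds, one to O6 and one to the ring, and it carries no hydrogen: you are looking at a neutral carbene carbon. No atom on either side of the arrow bears a formal charge, and the two structures hold the same atoms. The level is B3LYP-D3(BJ)/def2-SVP throughout, and the kind of energy is electronic; each barrier stands above the reactant at its lowest located minimum; the geometries are those optimised in the gas phase, and a solvent model enters by single-point energies on them. For this step a barrier of 35.8 kcal/mol in the gas phase stands beside one of 36.8 kcal/mol in a conductor-like polarizable continuum model of acetonitrile, and the shift is +1.0 kcal/mol. Among the steps counted for the class, 105 in all, this change of medium moves the barrier by +1.0 kcal/mol in the median; +0.2 kcal/mol to +1.7 kcal/mol covers eight of ten steps; this step belongs to those counted and lies within that span. With a further step of the class in view, to get the barrier in the conductor-like model of acetonitrile, add 1.0 kcal/mol to the one in the gas phase; the margin on that is 0.8 kcal/mol, the span's greatest distance from the median; such a margin leaves the continuum model's own error aside; more than half of the median shift is margin here (0.8 kcal/mol of 1.0 kcal/mol): the direction carries to a further step, the size much less so. For the step at hand, 35.8 kcal/mol plus 1.0 kcal/mol gives 36.8 kcal/mol, the very value computed in the conductor-like model of acetonitrile, to the tenth; had nothing been added, 1.0 kcal/mol would lie between the two. This step's gas-phase barrier is better taken from ωB97M-V/def2-TZVP, which on the same geometries gives 28.6 kcal/mol.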